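Four bonds change in `C[C:8](O)([NH:4]O)[CH2:7][OH:9]>>C[C:8](O)([OH:9])[CH2:7][NH:4]O`: C7-N4 forms, C8-O9 forms, C7-O9 breaks and C8-N4 breaks. Read from the drawn structures, the reactant `C[C:8](O)([CH2:7][OH:9])[NH:4]O` carries on C8 a methyl group, a hydroxyl group, the hydroxylamino group through N4, and the methylene carbon C7, which bears the hydroxyl oxygen O9. In the product `C[C:8](O)([OH:9])[CH2:7][NH:4]O` the two groups have exchanged their carbons: O9 sits on C8, which now holds two hydroxyl groups, and N4 sits on C7. The bond between C7 and C8 is drawn single on both sides, so the reacting atoms C7, C8, N4 and O9 close a ring of four atoms at the transition state. N4 keeps its hydrogen and its own hydroxyl group, and O9 keeps its hydrogen.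

Several questions are open. How long are the four changing bonds at the saddle point? Is the breaking of the old bonds further along than the making of the new ones? How is charge spread over the four-membered ring? How high is the barrier, and how do the two sides compare in energy?

On the geometry, the calculation gives 2.09 Å for C7-N4 and 2.13 Å for C8-O9 and 1.85 Å for C7-O9 and 2.44 Å for C8-N4 at the transition state. Distances alone do not say how much bonding remains, and for that bond orders are needed: the charges are IAO charges and the bond orders are of Wiberg's kind, in the IAO basis, at B3LYP-D3(BJ)/def2-SVP on the data set's geometries. For the two bonds that break, the bond order of C7-O9 at the transition state, 0.46, is larger than that of C8-N4, 0.18. For the two bonds that form, the bond order of C8-O9 at the transition state, 0.24, is smaller than that of C7-N4, 0.35. Each bond order can be set against its values in the reactant and the product. At the substituted carbon, C8-N4 stands at 84% of its change in bond order at the transition state, whereas C8-O9 stands at 22% of its change in bond order. At the methylene carbon, C7-O9 stands at 56% of its change in bond order, and C7-N4 stands at 34% of its change in bond order. Breaking and forming compare as follows at each carbon: at the transition state, C8-N4 is further along than C8-O9, and C7-O9 is further along than C7-N4 at the transition state. Over the whole ring, the four forming and breaking bonds have made 49% of their change in bond order on average at the transition state, and the saddle point is central. The calculation also gives a synchronicity of 0.72 at the transition state.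

Where does the charge sit in this ring? The two carbons carry a charge of 0.41 e on C8 at the transition state and a charge of -0.08 e on C7. The two groups that change places carry a charge of -0.45 e on N4 and a charge of -0.67 e on O9.

The energies come next, under one convention: unless something else is named, an energy here is an electronic energy at B3LYP-D3/TZVP in the gas phase, and a barrier is counted from the reactant as the data set optimised it on its own. Bond orders and charges are ours, at B3LYP-D3(BJ)/def2-SVP on the geometries of the RGD1 data set; the energies are that set's own, at B3LYP-D3/TZVP; the set assigned the saddle point to this reaction with a trained classifier, and it reports no path followed from it at a DFT level. For the forward direction the calculation gives a barrier in electronic energy at B3LYP-D3/TZVP in the gas phase (above the reactant as the data set optimised it on its own) that comes to 79.5 kcal/mol. Between the two sides it gives a reaction energy of -3.1 kcal/mol in electronic energy at B3LYP-D3/TZVP in the gas phase (between the molecules of the two sides, each as the data set optimised it on its own). For the back reaction the calculation gives an 82.6 kcal/mol reverse barrier in electronic energy at B3LYP-D3/TZVP in the gas phase (above the product as the data set optimised it on its own).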